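`Cl[C:6]#[N+:9][O-:3].C[C:2](C)=[CH2:8]`

C6 carries a chlorine and is triple-bonded to N9. N9 bears the positive formal charge, and O3, the terminal oxygen on N9, bears the negative one. That makes a chain of three heavy atoms, C6, N9 and O3, with a chlorine on one end. The other partner is isobutene: C2 carries two methyl groups and is double-bonded to C8, a methylene end with two hydrogens. Drawn out, the step is `Cl[C:6]#[N+:9][O-:3].C[C:2](C)=[CH2:8]>>C[C:2]1(C)[C:6](Cl)=[N:9][O:3][CH2:8]1`.

What pairs with what? Reading the product, C6 is now bonded to C2, the carbon with the two methyl groups, and O3 is bonded to C8, the methylene carbon. Two bonds form, C6-C2 and O3-C8, in the same step. The two ends of the chain meet the two ends of the double bond, so the partners close up into a ring. That ring has five atoms as drawn, running C2, C6, N9, O3, C8 and back to C2. C6-N9 drops to a double bond and C2-C8 drops to a single bond. O3-N9 is drawn single on both sides. The product is drawn with no formal charges at all.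

Note for later: nothing leaves. The chlorine stays on C6, both methyl groups stay on C2, and no hydrogen moves, so every atom of both partners ends up in the product. In the ring, the carbon with the chlorine stands right beside the carbon with the two methyl groups, and the methylene carbon stands between that dimethyl carbon and the ring oxygen. At the saddle point the reacting atoms form a ring of five atoms.

Energies are electronic, at B3LYP-D3(BJ)/def2-SVP; the barrier is counted from the complex of the two partners; each number in a solvent rests on single points at the gas-phase geometries and is set against the gas phase; 0.5 kcal/mol or less counts as about the same. The calculation finds a barrier of 12.0 kcal/mol in the gas phase. For acetonitrile, the conductor-like model raises the barrier by 0.7 kcal/mol; SMD raises it by 0.3 kcal/mol: the second counts as about the same as in the gas phase. For toluene, the conductor-like model raises the barrier by 0.4 kcal/mol; SMD raises it by 0.2 kcal/mol: both count as about the same as in the gas phase. Between the two solvents in the conductor-like model the barrier differs by 0.3 kcal/mol, which counts as about the same. The charges are IAO charges. The labelled atoms are C2 and C8 of the alkene and C6, N9 and O3 of the chain as drawn; at them C6-C2 and O3-C8 form, C6-N9 drops to a double bond and C2-C8 drops to a single bond. Signs aside, the labelled atoms bear 0.26 e less charge at the transition state than at the reactant end of the path. Take 100 steps computed alike whose labelled atoms bear over 0.10 e less charge, signs aside, at the transition state: acetonitrile in the conductor-like model lowers the barrier in 31 of them, leaves it about the same in 36 and raises it in 33; this step is among the 33 with the higher barrier; in SMD acetonitrile leaves this step's barrier about the same.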